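`CO[C:8]1=[CH:5][C@H:3](c2ccccc2)[S:2](=O)(=O)[CH2:1]1>>CO[C:8](/[CH:5]=[CH:3]/c1ccccc1)=[CH2:1].O=[S:2]=O`

`O=C[C:8]1=[CH:5][C@@H:3](c2ccccc2)[S:2](=O)(=O)[CH2:1]1>>O=C[C:8](/[CH:5]=[CH:3]/c1ccccc1)=[CH2:1].O=[S:2]=O`

Read from left to right, both reactions drawn here are of one class: each is a cheletropic loss of sulfur dioxide from a 3-sulfolene to a diene.

The methoxy member and the formyl member share one five-membered ring of four carbon atoms and one sulfur atom. Around that ring run C1, a methylene carbon; S2, which carries two oxygen atoms; C3, which carries one hydrogen and a phenyl group; and C5, which carries one hydrogen and is double-bonded to C8. C8 closes the ring through its single bond to C1. In both members two bonds break, C3-S2 and C1-S2, and these are the two bonds that tie sulfur into the ring. The carbon chain C1, C8, C5, C3 remains. Within it, C3-C5 rises to a double bond, C8-C1 rises to a double bond, and C5-C8 drops to a single bond. The one group that is changed stands on C8: a methoxy group, bonded through its oxygen, in the methoxy member, and a formyl group, bonded through its carbon, in the formyl member. C8 holds neither of the two breaking bonds. It is bonded directly to C1, which gives up S2, and it lies two bonds from C3 by way of C5. Each member gives two products: sulfur dioxide and an open-chain diene with a methylene end at C1, the changed group on C8 and the phenyl group on C3, drawn trans to C8 across C3-C5.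

The zero of both barriers is the reactant at its lowest located minimum; gaps of 1.0 kcal/mol or less are left uncalled; the kind of energy and the medium stay the same throughout: electronic energy, in the gas phase; both levels are asked on one set of geometries, optimised at B3LYP-D3(BJ)/def2-SVP.

The methoxy member's barrier stands at 15.8 kcal/mol and the formyl member's at 14.2 kcal/mol at B3LYP/def2-SVP; between the two lies a gap of 1.6 kcal/mol, the formyl member being the lower.

At B3LYP-D3(BJ)/def2-SVP the barrier is 17.0 kcal/mol for the methoxy member and 15.7 kcal/mol for the formyl member; the gap is 1.3 kcal/mol, and the lower barrier is the formyl member's.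

With the change of level the methoxy member's barrier moves by +1.2 kcal/mol and the formyl member's by +1.5 kcal/mol; taken as the formyl member's barrier less the methoxy member's, the gap is -1.6 kcal/mol at B3LYP/def2-SVP and -1.3 kcal/mol at B3LYP-D3(BJ)/def2-SVP, a move of 0.3 kcal/mol.

Among 397 counted pairs that 293 reactions of the class form, the same change of level moves a barrier by 0.7 kcal/mol in the median and a pair's gap by 0.5 kcal/mol, sizes without sign; eight of ten gaps move by 1.1 kcal/mol or less; the order that is called at B3LYP/def2-SVP, in 246 pairs, stands at B3LYP-D3(BJ)/def2-SVP in 192, is turned round in none and is too close to call in 54; the count holds this pair too.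

For a further pair of this class, the estimate of the gap at B3LYP-D3(BJ)/def2-SVP is the gap at B3LYP/def2-SVP, to within 1.1 kcal/mol in eight cases of ten; a single barrier moves further, though by less than twice as much: 0.7 kcal/mol in the median against 0.5 kcal/mol; these numbers leave aside how near either level comes to the truth.

With 0.3 kcal/mol, the move of this pair's gap lies within the 1.1 kcal/mol that eight of ten keep; the formyl member has the lower barrier at B3LYP/def2-SVP and at B3LYP-D3(BJ)/def2-SVP alike: the order holds.

How often such an estimate holds was counted on some computed cases of the class; for further cases it may hold less often.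

The barriers are better taken from ωB97M-V/def2-TZVP, which on the same geometries gives 29.9 kcal/mol for the methoxy member and 29.9 kcal/mol for the formyl member. By those values the two barriers are too close to rank.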